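Let us read the drawing before anything else. The reactant is `[H]/N=C/[N+:3](C)([O-:4])[CH:9](C)O`. N3 carries a formal positive charge and has four neighbours: the oxide oxygen O4 with its formal negative charge, a methyl group, the carbon of the imine unit, and C9. C9 itself holds a hydrogen, a methyl group and a hydroxyl group. In the product, `[H]/N=C/[N:3](C)[O:4][CH:9](C)O`, N3 is neutral with three neighbours, and O4 sits between N3 and C9.

So two bonds differ between the two drawings. C9-N3 breaks. C9-O4 forms. The nitrogen-oxygen bond is drawn single on both sides, and N3, O4 and C9 make up a ring of three atoms at the saddle point.

What would one say from the structures alone? The forecaster reasoned that the hydroxyl oxygen on C9 could share a lone pair with C9 as the bond to nitrogen weakens. It reasoned that such a carbon could carry charge alone, so the bond to nitrogen should be cleaved further than the bond to oxygen is made. Both contacts were therefore expected to be long at the saddle point. The forecaster argued that the lone pair developing on N3 would conjugate with the neighbouring imine. It thought that the charge-separated reactant should lie high in energy, so the climb was expected to be moderate.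

Now the saddle point itself. How long are the two contacts of C9? The calculation gives lengths of 2.13 Å for C9-O4 and 2.14 Å for C9-N3 at the transition state. For the bond to oxygen, the forecast of 2.10 Å for C9-O4 came out 0.03 Å too short, which counts as a hit. For the bond to nitrogen, the forecast of 2.05 Å for C9-N3 came out 0.09 Å too short, which counts as a hit.

Lengths alone leave open how far each bond has come, and for that we turn to bond orders. A word on definitions: charges are IAO charges and bond orders are Wiberg bond orders in the IAO basis, at B3LYP-D3(BJ)/def2-SVP on the data set's geometries. The calculation gives a C9-O4 bond order of 0.24 at the transition state and a C9-N3 bond order of 0.24. Each bond is then held against its own change between reactant and product: C9-O4 has made 19% of its change in bond order, and C9-N3 has made 71% of its change in bond order. On which bond is further along: the blind forecast that C9-N3 would be further along than C9-O4 at the transition state holds: at the transition state, C9-O4 is less advanced than C9-N3. Where does that put the saddle point between the two sides? In the calculation the two forming and breaking bonds have made 45% of their change in bond order on average at the transition state, and the saddle point is central.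

Does C9 carry charge there, and where do the electrons sit? The calculation puts a charge of 0.32 e on C9 at the transition state, next to a charge of -0.66 e on O4 and a charge of 0.02 e on N3.

Only now do we ask about heights, and we fix the convention once: the level is B3LYP-D3/TZVP in the gas phase and the energies are given in electronic energy, unless something else is named; a barrier is counted from the reactant as the data set optimised it on its own. The energies are the RGD1 data set's own, at B3LYP-D3/TZVP; the set assigned the saddle point to this reaction with a trained classifier and reports no path followed from it at a DFT level; bond orders and charges are ours, at B3LYP-D3(BJ)/def2-SVP on the data set's geometries. For the climb the calculation gives a barrier of 44.8 kcal/mol in electronic energy at B3LYP-D3/TZVP in the gas phase (above the reactant as the data set optimised it on its own). Against that number, the blind forecast of 33.0 kcal/mol for the barrier in electronic energy at B3LYP-D3/TZVP in the gas phase (above the reactant as the data set optimised it on its own) came out 11.8 kcal/mol too low. How do the two sides compare? The calculation gives a reaction energy of -21.5 kcal/mol in electronic energy at B3LYP-D3/TZVP in the gas phase (between the molecules of the two sides, each as the data set optimised it on its own). For the way back, the calculation gives a reverse barrier of 66.3 kcal/mol in electronic energy at B3LYP-D3/TZVP in the gas phase (above the product as the data set optimised it on its own).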